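`CO/[CH:3]=[CH:5]/[CH2:8][CH2:6]/[CH:1]=[CH:7]/C>>CO[C@H:3]([C@@H:7](C)[CH:1]=[CH2:6])[CH:5]=[CH2:8]`

`C/[CH:7]=[CH:1]/[CH2:6][CH2:8]/[CH:5]=[CH:3]/c1ccccc1>>C[C@H:7]([CH:1]=[CH2:6])[C@H:3](c1ccccc1)[CH:5]=[CH2:8]`

Read from left to right, both reactions drawn here are of one class: each is a Cope rearrangement.

A single group separates the two reactants: the methoxy member carries a methoxy group on C3, and the phenyl member carries a phenyl group on that same atom. Each reactant is an open chain of six carbons, running C3, C5, C8, C6, C1, C7, with one double bond between C3 and C5 and another between C1 and C7. The methylene carbons C8 and C6 stand between these double bonds, and C7 bears a methyl group. In both reactions the new bond C7-C3 forms between the two ends of the chain, and C6-C8 breaks. C5-C3 drops to a single bond, and so does C7-C1. C8-C5 rises to a double bond, and so does C1-C6. The varied group stands directly on C3, a reacting atom that gains a bond. Each product is again an open chain, now with C3 and C7 joined. C3 carries a vinyl group made up of C5 and C8, and C7 carries a vinyl group made up of C1 and C6. C3 keeps its methoxy or phenyl group, and C7 keeps its methyl group.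

A barrier means, for both members, the height above the reactant at its lowest located minimum; each structure is the one optimised in the gas phase, with the solvent model added by a single-point calculation; the barriers are given in electronic energy, all of them at B3LYP-D3(BJ)/def2-SVP; which barrier is the lower is said only for gaps over 1.0 kcal/mol. In the gas phase, the methoxy member has a barrier of 36.2 kcal/mol and the phenyl member one of 33.8 kcal/mol, a gap of 2.4 kcal/mol with the phenyl member as the lower. In a conductor-like polarizable continuum model of acetonitrile one finds a barrier of 36.4 kcal/mol for the methoxy member and of 33.9 kcal/mol for the phenyl member; the phenyl member's is the lower by 2.5 kcal/mol. Set against the gas phase, the conductor-like model of acetonitrile moves the methoxy member's barrier by +0.2 kcal/mol and the phenyl member's by +0.1 kcal/mol; the phenyl member's barrier less the methoxy member's makes a gap of -2.4 kcal/mol before the change and of -2.5 kcal/mol after, a move of 0.1 kcal/mol. Across 249 counted pairs of 192 reactions in this class, a gap moves by 0.3 kcal/mol in the median where a barrier moves by 0.2 kcal/mol (sizes alone), and by 0.5 kcal/mol or less in eight pairs of ten; among the 150 pairs with a called gap in the gas phase the order is the same in the conductor-like model of acetonitrile for 144, the other way round for none and too close to call for 6; this pair is one of those counted. If a further pair of this class is in question, the gap in the gas phase stands for the gap in the conductor-like model of acetonitrile, give or take 0.5 kcal/mol in eight cases of ten; a single barrier moves no further here than a gap: 0.2 kcal/mol in the median against 0.3 kcal/mol; none of these numbers says how accurate the continuum model is. This pair's own move of the gap, 0.1 kcal/mol, lies within the 0.5 kcal/mol that covers eight cases of ten; the pair's order holds: the phenyl member has the lower barrier in the gas phase and in the conductor-like model of acetonitrile.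

How often such an estimate holds was counted on some computed cases of the class; for further cases it may hold less often.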